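The drawn structures come first: `C1CCC(C1)Nc1nccc(N2CC[C@@H:4](C2)NC)n1.c12ccccc1C([N:3](C2=O)[O:7])=O>>CN[C:4]1CCN(C1)c1nc(ncc1)NC1CCCC1.c12C([N:3]([OH:7])C(=O)c2cccc1)=O`. The substrate holds a five-membered ring with one nitrogen, and that nitrogen bears a pyrimidine ring with a cyclopentylamino group. C4 is a ring carbon that bears H4 and a methylamino group. In the phthalimide oxyl, N3 stands between two carbonyl groups and bears O7. On the right, the former H4 is bonded to O7. C4-H4 breaks and H4-O7 forms.

In kind, the step is a hydrogen atom transfer to the phthalimide N-oxyl radical.

What would somebody make of these structures alone? The forecaster saw the structures, the changing bonds, the method and what was asked, and no number. The forecaster reasoned that the two acyl groups on N3 would make the oxyl electrophilic. It judged that C4 should suit such a radical as a tertiary centre. It expected the lone pair of the methylamino nitrogen to stabilise the developing radical and to donate charge toward the oxyl at the transition state.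

How should the bonds look at the saddle point? The forecaster judged that H4-O7 would be about as strong as the activated C4-H4, so it expected a roughly thermoneutral step and a fairly central transition state. It reasoned that H4-O7 would be intrinsically shorter than C4-H4. It concluded that H4 should stand slightly closer to O7 than to C4.

How high should the barrier be? The forecaster reasoned that counting from the two partners together would spare a large bimolecular entropy penalty. It expected contacts between the partners to loosen in part. It also expected the lost stretching zero-point energy of H4 to lower the free barrier. It concluded that these effects should balance into a single figure.

Now the calculation. Values are gas-phase free energy (low modes treated after Grimme, 298 K, 1 atm), measured from the partners' complex. The source of geometries and energies is OrbMol v2 (a neural network potential). The potential stands in for ωB97M-V with def2-TZVPD. A small network taught on like steps at the potential's target DFT level adjusted the electronic energies and left the geometries unchanged.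

How do the two sides compare? The computation returns a reaction energy that comes to 4.0 kcal/mol, from the first minimum to the last, with the products still together as one complex. At this level, and between these complexes, the step lies uphill of the forecaster's roughly thermoneutral guess.

How high is the transition state? The computation yields a barrier that comes to 11.7 kcal/mol. The blind guess of 9.0 kcal/mol for the barrier proved 2.7 kcal/mol too low. The barrier starts from one conformer and arrangement of the partners, and a lower one may exist.

What happens inside the oxyl? The computed structures have N3-O7 of length 1.25 Å at the start of the path, N3-O7 at 1.32 Å in the transition state and N3-O7 at 1.36 Å at the product end.

How far is C4-H4 stretched? The optimised structures show C4-H4 measuring 1.10 Å at the reactant end and C4-H4 at 1.26 Å in the transition structure. The guess of 1.30 Å for C4-H4 came out 0.04 Å too long.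

And the bond that forms? Here the optimised geometries carry H4-O7 at 1.00 Å in the path's last minimum and H4-O7 at 1.33 Å in the transition state. The guess of 1.21 Å for H4-O7 turned out 0.12 Å too short. In the transition state H4 stands closer to C4, so the guess that it would stand slightly closer to O7 did not hold. The correction enters the electronic energy only, and the thermal terms are the potential's own.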